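In the reaction `CC(=O)c1ccc([C:1](=[CH2:8])[CH2:5][Se@@:9](C)=[O:2])cc1>>CC(=O)c1ccc([C:1]([CH2:8][O:2][Se:9]C)=[CH2:5])cc1`, C8-O2 forms. C5-Se9 breaks in the same step. As drawn, from left to right, this step is a [2,3]-sigmatropic rearrangement of an allylic sulfoxide or selenoxide (the Mislow-Evans type). The reactant is an allylic methyl selenoxide. Its selenium atom Se9 carries a methyl group, the doubly bonded oxygen O2 and the methylene carbon C5, and the drawing gives it a defined configuration as a stereocentre. C5 is bonded to C1, the inner carbon of a terminal alkene, and the outer carbon of that alkene is the methylene carbon C8. C1 also bears a benzene ring, and the para position of that ring carries an acetyl group; C1 has no hydrogen. The five atoms O2, Se9, C5, C1 and C8 form an open chain in the reactant, and the bond C8-O2 joins its two ends. The product is an allylic methyl selenenate, an ester of selenium in which the oxygen O2 stands between C8 and Se9. Se9 has two bonds there, one to O2 and one to the methyl group, and its drawing carries no stereo mark. In the allylic part, C1-C5 rises to a double bond and C8-C1 drops to a single bond, and Se9-O2 drops to a single bond as well. C5 is now the terminal methylene carbon of the alkene, and C8 is a methylene carbon bearing oxygen. Reaction energies are differences between the reactant and the product, each at its lowest located minimum; both levels are run on one set of geometries, from B3LYP-D3(BJ)/def2-SVP; electronic energies in the gas phase are used throughout. For this step the calculation gives a reaction energy of -17.8 kcal/mol at B3LYP-D3(BJ)/def2-SVP and of -13.7 kcal/mol at ωB97M-V/def2-TZVP, a shift of +4.1 kcal/mol. In this class, with 139 steps counted, the median shift is +8.8 kcal/mol and eight of ten fall between +2.1 kcal/mol and +10.7 kcal/mol; among those counted, this step lies inside that span. As to a further step of the class, its reaction energy at B3LYP-D3(BJ)/def2-SVP plus 8.8 kcal/mol stands for the one at ωB97M-V/def2-TZVP; 6.7 kcal/mol is the margin, that span's farthest reach from its median; it is the shift's spread that the margin measures: how near either level comes to the true value is another matter. This step by the rule: -17.8 kcal/mol plus 8.8 kcal/mol comes to -9.0 kcal/mol, against -13.7 kcal/mol at ωB97M-V/def2-TZVP, a gap of 4.7 kcal/mol, inside the margin.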